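Start with what hangs on the reacting atoms in the reaction as drawn, `C=C/[CH:3]=[N+:6](\C)[CH2-:1].CCOC(=O)[C:8]#[CH:5]>>C=C[C@H:3]1[N:6](C)[CH2:1][C:8](C(=O)OCC)=[CH:5]1`.

As drawn, from left to right, this step is a 1,3-dipolar cycloaddition of an azomethine ylide to an alkyne.

In the ylide `C=C/[CH:3]=[N+:6](/[CH2-:1])C`, C3 carries a vinyl group and one hydrogen and is double-bonded to N6. N6 carries a methyl group and the formal positive charge. C1 is a methylene end with the formal negative charge. In the alkyne `[CH:5]#[C:8]C(=O)OCC`, C5 is the terminal carbon and carries one hydrogen, while C8 carries the ethyl ester group. The product `C=C[C@@H:3]1[CH:5]=[C:8](C(=O)OCC)[CH2:1][N:6]1C` is a neutral five-membered ring with one nitrogen, built from C3, N6, C1, C8 and C5. Two new bonds close that ring: C3-C5 joins the vinyl-bearing carbon to the terminal alkyne carbon, and C1-C8 joins the methylene end to the ester-bearing carbon. No bond breaks as drawn. C3-N6 drops to a single bond, and C5-C8, a triple bond in the alkyne, is a double bond in the ring. Both formal charges are gone on the product side. C3 is a stereocentre in the product, with the vinyl group, one hydrogen, N6 and C5 around it, and the drawing gives one configuration there.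

Electronic energies in the gas phase are used throughout; reaction energies are differences between the separate, relaxed molecules of the two sides; the two levels differ in how the energy is computed, not in the structures: the geometries are those of B3LYP-D3(BJ)/def2-SVP. The reaction energy of this step is -84.1 kcal/mol at M06-2X/def2-TZVP, -90.4 kcal/mol at ωB97M-V/def2-TZVP; the shift is -6.3 kcal/mol. For this class (482 counted steps), shifts run from -6.7 kcal/mol to -4.3 kcal/mol in eight cases of ten, with a median of -5.5 kcal/mol; among those counted, this step lies inside that span. For a further step in this class, the class's rule gives that step's reaction energy at ωB97M-V/def2-TZVP as the one at M06-2X/def2-TZVP less 5.5 kcal/mol, usually to within 1.2 kcal/mol, that span's farthest reach from its median; what the margin covers is the shift's spread among the counted steps, not the error of either level. Applied to this step, the rule turns -84.1 kcal/mol into -89.6 kcal/mol (less 5.5 kcal/mol), against -90.4 kcal/mol at ωB97M-V/def2-TZVP, 0.8 kcal/mol away, inside the margin.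

How often such an estimate holds was counted on some computed cases of the class; for further cases it may hold less often.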